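What does this nitrile sulfide do to the carbonyl group of this ketone?

Let us start from what the drawing shows, and take it slowly. The reaction is `N#CC[C:2]#[N+:5][S-:1].C[C:4](c1cccs1)=[O:9]>>C[C@@:4]1(c2cccs2)[S:1][N:5]=[C:2](CC#N)[O:9]1`. In the left partner, C2, N5 and S1 form a chain of three atoms. C2 carries a cyanomethyl group, N5 bears the formal positive charge, and S1, at the other end of the chain, bears the formal negative charge. The cyano group on that side chain carries no label, and none of its bonds is drawn as changing. In the ketone, C4 carries a methyl group and a thiophene ring, joined through the ring carbon next to the ring sulfur, and C4 is double-bonded to O9. That ring sulfur is a different atom from S1.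

Now compare the two sides of the drawing. O9 ends up on C2, and S1 ends up on C4. Two bonds form, C2-O9 and S1-C4. C2 and N5 stay bonded, but their link is drawn triple on the left and double on the right. O9-C4 drops to a single bond. The product as drawn holds a five-membered ring. The cyanomethyl group stays on C2, and the methyl group and the thiophene ring stay on C4, which now carries four different groups.

The step drawn here, read from left to right, is a 1,3-dipolar cycloaddition of a nitrile sulfide to a carbonyl group.

Along the path the bonds change in one stage.

Now we can walk along the path from the reactant end. Unless something else is named, an energy here is an electronic energy at B3LYP-D3(BJ)/def2-SVP in the gas phase and a barrier is counted from the complex of the two partners. By bond order is meant the Wiberg bond order in the IAO basis, by charge the IAO charge.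

Take the two forming bonds by their labels, C2-O9 and S1-C4. The point at 2% of the stretch of the path in which the bonds change has an electronic energy at B3LYP-D3(BJ)/def2-SVP in the gas phase of 6.9 kcal/mol above the complex of the two partners, with 2.36 Å for C2-O9 (bond order 0.05), 3.03 Å for S1-C4 (0.06).

Where does the transition state lie? 34% of the stretch of the path in which the bonds change lies before the transition state. Early or late is judged here by the bond orders: on average the two forming bonds have come 31% of their way at the transition state (early under 40%, late over 60%), which makes it early; the place on the way, in per cent of the stretch, is a second measure.

How high is that transition state? The climb comes out as a 14.2 kcal/mol barrier in electronic energy above the complex of the two partners at B3LYP-D3(BJ)/def2-SVP in the gas phase. Beside it stands a 15.4 kcal/mol barrier in electronic energy above the complex of the two partners at ωB97M-V/def2-TZVP//B3LYP-D3(BJ)/def2-SVP in the gas phase.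

Now return to C2-O9 and S1-C4 once more. The point at 98% of the stretch of the path in which the bonds change has an electronic energy at B3LYP-D3(BJ)/def2-SVP in the gas phase of 13.7 kcal/mol below the complex of the two partners, with 1.37 Å for C2-O9 (bond order 1.02), 2.10 Å for S1-C4 (0.80).

At 98% of that stretch the path is not yet at its end: the energy there lies 4.4 kcal/mol above the minimum at the product end of the path. The calculation gives a reaction energy of -18.1 kcal/mol in electronic energy between the minima at the two ends of the path at B3LYP-D3(BJ)/def2-SVP in the gas phase. This step's reaction energy is better taken from ωB97M-V/def2-TZVP, which on the same geometries gives -29.2 kcal/mol.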